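What the forecaster had in hand: the structures, the bonds that change, the level, the medium and what was asked. It saw no number of the calculation.

The step as drawn is `C/[N:2]=[N+:7](\C)[N-:4]C(=O)C(F)(F)F.N#CC[CH:8]=[CH2:9]>>C[N:2]1[N:7](C)[N:4](C(=O)C(F)(F)F)[C@@H:8](CC#N)[CH2:9]1`. As drawn, from left to right, this step is a 1,3-dipolar cycloaddition of an azimine to an alkene. Partner A is `C/[N:2]=[N+:7](\C)[N-:4]C(=O)C(F)(F)F`, which bears N2, N4 and N7, and partner B is `[CH2:9]=[CH:8]CC#N`, which bears C8 and C9.

Reading the drawing first. In partner A three nitrogen atoms stand in a row. N2 bears a methyl group and is drawn double-bonded to the central N7, which carries the formal positive charge and a methyl group of its own. N4 carries the formal negative charge and the trifluoroacetyl group. In partner B, C8 bears the cyanomethyl group and is double-bonded to the terminal carbon C9. N2-C9 and N4-C8 form, closing a five-membered ring. N2-N7 drops to a single bond, and C9-C8 drops to a single bond.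

The forecaster reasoned that N4 was a poor nucleophile. Its lone pair was thought to be delocalized into the adjacent carbonyl and further drained by the trifluoromethyl group. N4-C8 would also join that nitrogen to the substituted carbon. The forecaster reasoned that N2 carried only a methyl group and would attack the terminal carbon C9. It expected N2-C9 to be clearly shorter than N4-C8 at the transition state. For the barrier it reasoned that the alkene lacked activation by conjugation and that no strong charge-transfer assistance would help. The forecaster judged that the innate reactivity of a nitrogen dipole would balance the stabilizing acyl group. It guessed a barrier set by that balance. The forecaster pictured both forming bonds still far longer than their final single-bond lengths and the dipole only modestly bent. From that picture it concluded that the transition state would be early.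

Now the calculation, starting with the shape of the path. The path runs in one stage, and its saddle point has a single imaginary frequency of 363i cm-1.

Take the bond to the terminal carbon. The optimised structure has an N2-C9 distance of 2.06 Å at the transition state. The forecast of 2.15 Å for N2-C9 is 0.09 Å longer than the calculated value and counts as a hit.

The second new bond stands at an N4-C8 distance of 2.12 Å. The forecast of 2.35 Å for N4-C8 is 0.23 Å longer than the calculated value.

For scale, the calculation has an N2-C9 distance of 1.46 Å at the product end of the path and an N4-C8 distance of 1.48 Å.

Now the frontier orbitals. Partner A has the HOMO of partner A at -7.0 eV at B3LYP-D3(BJ)/def2-SVP and the LUMO of partner A at -2.3 eV at B3LYP-D3(BJ)/def2-SVP. Partner B has the HOMO of partner B at -7.7 eV at B3LYP-D3(BJ)/def2-SVP and the LUMO of partner B at -0.2 eV at B3LYP-D3(BJ)/def2-SVP. The gap from the HOMO of partner B to the LUMO of partner A at B3LYP-D3(BJ)/def2-SVP, 5.4 eV, is smaller than the gap from the HOMO of partner A to the LUMO of partner B at B3LYP-D3(BJ)/def2-SVP, 6.8 eV.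

Energies now: what follows is electronic energy with zero-point energy at B3LYP-D3(BJ)/def2-TZVP on geometries from B3LYP-D3(BJ)/def2-SVP in the gas phase wherever nothing else is named, with each barrier counted from the separated molecules. For the whole step the calculation has a -31.4 kcal/mol reaction energy in electronic energy with zero-point energy between the separate, relaxed molecules of the two sides at B3LYP-D3(BJ)/def2-TZVP//B3LYP-D3(BJ)/def2-SVP in the gas phase.

Reaching the saddle-point shapes has a price for each partner. The electronic distortion energy of partner B at B3LYP-D3(BJ)/def2-SVP in the gas phase, 9.8 kcal/mol, is smaller than that of partner A, 14.6 kcal/mol. Set against that price is an electronic interaction energy of -23.0 kcal/mol between the two distorted partners at the transition state at B3LYP-D3(BJ)/def2-SVP in the gas phase.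

The climb itself comes out as a barrier of 10.0 kcal/mol in electronic energy with zero-point energy above the separated molecules at B3LYP-D3(BJ)/def2-TZVP//B3LYP-D3(BJ)/def2-SVP in the gas phase. The blind forecast of 16.0 kcal/mol for the barrier in electronic energy with zero-point energy above the separated molecules at B3LYP-D3(BJ)/def2-TZVP//B3LYP-D3(BJ)/def2-SVP in the gas phase lies 6.0 kcal/mol over the calculated value.

Last, the electrons in the bonds. By bond order is meant the Wiberg bond order in the IAO basis, by charge the IAO charge, at B3LYP-D3(BJ)/def2-SVP. The two new contacts carry a bond order of 0.44 for N2-C9 at the transition state and a bond order of 0.36 for N4-C8. On the old bonds of the two partners, the same point has a bond order of 1.31 for N2-N7, a bond order of 1.19 for N7-N4 and a bond order of 1.47 for C9-C8.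

How far have the new bonds come? N2-C9 has covered 44% of the way to its product bond order, and N4-C8 has covered 38% of the way to its product bond order. The two forming bonds have made 41% of their change in bond order on average.

The blind forecast that the transition state would be early does not hold: this is a central transition state. B3LYP-D3(BJ)/def2-TZVP puts this step's reaction energy too high: on the same geometries ωB97M-V/def2-TZVP gives -42.4 kcal/mol with zero-point energy.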